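`CC[B:3](CC)[CH2:7]/[CH:4]=[CH:8]/Br>>CC[B:3](CC)[C@@H:8](Br)[CH:4]=[CH2:7]`

`CC[B:3](CC)[CH2:7]/[CH:4]=[CH:8]/OC(F)(F)F>>CC[B:3](CC)[C@@H:8](OC(F)(F)F)[CH:4]=[CH2:7]`

Taken from left to right as drawn, the one reaction is a 1,3-borotropic shift of an allylboron compound and so is the other.

Both reactions share a boron atom, B3, bearing two ethyl groups, and a chain of three carbon atoms, C7, C4 and C8. On the left-hand side of the bromo member and of the trifluoromethoxy member alike, B3 is bonded to the methylene carbon C7 at one end of the chain; C7 is singly bonded to C4, and C4 is doubly bonded to C8, the carbon at the other end. On the right-hand side, B3 is bonded to C8, and C7 is the terminal methylene carbon of a vinyl group on C8. For both members, the right-hand side has the new bond B3-C8, and B3-C7 is lost. C7-C4 rises to a double bond, and C4-C8 drops to a single bond. The one group that is changed is the substituent on C8: a bromine atom in the bromo member, and a trifluoromethoxy group, attached through its oxygen, in the trifluoromethoxy member. On both sides that group sits directly on C8, one of the atoms whose bonds change.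

What is compared throughout is the electronic reaction energy at B3LYP-D3(BJ)/def2-SVP; a reaction energy is, for both members, the difference between the reactant and the product, each at its lowest located minimum, left-hand side subtracted from right-hand side; the same structures, those optimised in the gas phase, are used in both media; which member has the lower, that is the more negative, reaction energy is said only for differences above 1.0 kcal/mol.

For the reaction energy in the gas phase the calculation returns -4.1 kcal/mol for the bromo member and 0.5 kcal/mol for the trifluoromethoxy member: a difference of 4.6 kcal/mol, and the bromo member lies lower.

The bromo member's reaction energy in a conductor-like polarizable continuum model of acetonitrile amounts to -3.7 kcal/mol, the trifluoromethoxy member's to -0.1 kcal/mol; the bromo member's reaction energy is the lower of the two, by 3.6 kcal/mol.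

The trifluoromethoxy member's reaction energy less the bromo member's equals the energy of an exchange on paper, in which the trifluoromethoxy member's reaction runs forwards and the bromo member's backwards.

The bromo member's reaction energy shifts by +0.4 kcal/mol between the gas phase and the conductor-like model of acetonitrile; the trifluoromethoxy member's shifts by -0.6 kcal/mol: the difference goes from +4.6 kcal/mol to +3.6 kcal/mol, a change of 1.0 kcal/mol.

From 89 reactions of this class 88 pairs were formed and counted: a pair's difference changes by a median of 0.4 kcal/mol, against 0.3 kcal/mol for a reaction energy alone, both as sizes; in eight pairs out of ten the change is 0.7 kcal/mol or less; of 69 pairs with a lower member in the gas phase, that member is still the lower in the conductor-like model of acetonitrile in 68, the other one in none, and the call is too close in 1; this pair was itself counted.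

Given a further pair from this class, the difference in the conductor-like model of acetonitrile can be put equal to the one in the gas phase, a rule that is off by 0.7 kcal/mol or less eight times out of ten; of the 69 ranked pairs the ranking survives in 68; single reaction energies are shifted no more than differences in this class: 0.3 kcal/mol against 0.4 kcal/mol in the median; the accuracy of the continuum model is not what these counts test.

This pair's own difference changes by 1.0 kcal/mol between the two settings, outside the rule's 0.7 kcal/mol; the ranking is the same both times: the bromo member lies lower in the gas phase and in the conductor-like model of acetonitrile.

How often such an estimate holds was counted on some computed cases of the class; for further cases it may hold less often.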